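Question: which bonds change in the step `C/[C:8](=[CH:4]\N)[C:5](C)(C)[OH:6]>>C[C:8]([CH:4](N)[OH:6])=[C:5](C)C`, and what barrier does its saddle point carry?

The bonds change in a ring of four atoms at the saddle point: C4, O6, C5 and C8. A carbon-oxygen bond forms, a carbon-oxygen bond breaks, a carbon-carbon single bond becomes a double bond and a carbon-carbon double bond becomes a single bond: this pattern the step shares with the other members of its class, steps that start from one molecule, all from two public data sets, all recomputed at one level. The sorting looks at the changing bonds and at which of them share an atom, at nothing beyond in the molecule; the members hold up to 10 non-hydrogen atoms.

The reactant is an open-chain tertiary alcohol with eight non-hydrogen atoms. Its carbon-carbon double bond joins C8 to C4. C4 bears one hydrogen and an amino group, and C8 bears a methyl group and a single bond to C5. C5 is bonded to three carbons, namely C8 and two methyl groups, and its fourth bond goes to O6, the oxygen of the hydroxyl group. Neither C5 nor C8 bears a hydrogen. Along the chain O6, C5, C8, C4, the oxygen stands three bonds from the carbon that bears the nitrogen. In the step, C5-O6 breaks and C4-O6 forms. C8-C4 drops to a single bond and C5-C8 rises to a double bond. New in the product are a carbon that holds both oxygen and nitrogen, C4, and a double bond with four carbon substituents: two methyl groups on C5, and a methyl group and C4 on C8.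

One level throughout, B3LYP-D3(BJ)/def2-SVP, geometries and harmonic frequencies included; 298.15 K, an ideal gas at 1 atm; in this class one molecule passes through the saddle point; each barrier is taken from the minimum at the reactant end of the path. Three terms lead from the electronic barrier to the free energy of activation: zero-point energy, thermal enthalpy, and minus the temperature times the entropy, each as a change. In free energy the barrier of this step reads 54.7 kcal/mol, in electronic energy 57.0 kcal/mol: they differ by the correction, -2.3 kcal/mol. Taken alone the entropy term amounts to -0.2 kcal/mol; with one molecule, translation is kept and rotation nearly so, and what changes is vibration. Four in five of 284 counted steps of the class show a correction from -3.3 kcal/mol to -0.7 kcal/mol, median -2.2 kcal/mol; this step's correction lies inside that range. A margin of 1.5 kcal/mol around the electronic barrier less 2.2 kcal/mol took in at least four in five of these steps: keep it for a further step. On this step the rule predicts 54.8 kcal/mol, the calculation finds 54.7 kcal/mol, 0.1 kcal/mol away, inside the margin.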